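`CO[C@@:8]1(C2CC2)[CH:4]=[CH:5][C:2]1=O`

The bonds at stake are C2-C8, C2-C5, C4-C8 and C5-C4, all of them in the ring of `CO[C@@:8]1(C2CC2)[CH:4]=[CH:5][C:2]1=O>>CO/[C:8](C1CC1)=[CH:4]\[CH:5]=[C:2]=O`. The reactant is a cyclobutenone: a four-membered carbon ring in which C2 carries the carbonyl oxygen, C4 and C5 are joined by the ring double bond and each carry one hydrogen, and C8 carries a methoxy group and a cyclopropyl ring. Going round the ring, C2 is bonded to C5, C5 to C4, C4 to C8, and C8 back to C2. C8 has four different neighbours and is drawn as a stereocentre. No new connection between atoms is made in this step. C2-C8 breaks, and that single cut turns the ring into an open chain running C8, C4, C5, C2, with the oxygen at its end. The other three ring bonds remain as connections, and what alters is their order. C4-C8 rises to a double bond, so C8 becomes an alkene carbon with three neighbours, the methoxy oxygen, the cyclopropyl ring and C4, and the stereocentre is gone. C5-C4 drops to a single bond. C2-C5 rises to a double bond, so C2 is doubly bonded to both C5 and the oxygen, and the product is a ketene. As drawn, the C4-C8 double bond of the product has the methoxy group and C5 on the same side. The methoxy group and the cyclopropyl ring stay attached to C8 throughout, and no bond within them changes. The drawn count of double bonds goes from two in the reactant to three in the product.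

Each number in a solvent rests on single points at the gas-phase geometries, in electronic energy at B3LYP-D3(BJ)/def2-SVP, and is set against the gas phase; the barrier is counted from the minimum at the reactant end of the path; up to 0.5 kcal/mol counts as about the same. For this ring opening the calculation finds a barrier of 30.0 kcal/mol in the gas phase. The conductor-like model raises the barrier by 0.9 kcal/mol in acetonitrile and raises it by 0.5 kcal/mol in toluene: the second counts as about the same as in the gas phase. SMD raises the barrier by 1.0 kcal/mol in acetonitrile and raises it by 0.7 kcal/mol in toluene. For each solvent the two continuum models, the conductor-like one and SMD, give barriers within 0.5 kcal/mol of each other. By charge is meant the IAO charge. The labelled atoms are the carbonyl carbon C2, the alkene carbons C4 and C5, and C8, which bears the methoxy group and the cyclopropyl ring; at them C2-C8 breaks, C2-C5 and C4-C8 rise to double bonds, and C5-C4 drops to a single bond. At the transition state the labelled atoms bear about as much charge, signs aside, as at the reactant end of the path. Take 100 steps computed alike whose labelled atoms bear about as much charge, signs aside, at the transition state: acetonitrile in the conductor-like model lowers the barrier in 51 of them, leaves it about the same in 33 and raises it in 16; this step is among the 16 with the higher barrier; in SMD acetonitrile raises this step's barrier.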